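Read the groups around the reacting atoms straight off this drawing: `CC1(C)[N:7]([CH3:6])[C@@H:8]1C>>CC1(C)[N+:7]([CH2-:6])=[C:8]1C.[H][H]`. Sorted by what happens to the bonds, this step stands with steps that start from one molecule, from two public data sets, recomputed alike, in which likewise a hydrogen-hydrogen bond forms, two carbon-hydrogen bonds break and a carbon-nitrogen single bond becomes a double bond. The sorting looks at the changing bonds and at which of them share an atom, at nothing beyond in the molecule; the members hold up to 7 non-hydrogen atoms. What do you have on the left? One molecule, built on a three-membered ring of N7, C8 and an unlabelled carbon. N7 carries a methyl group whose carbon is C6, and H6 is one of the three hydrogens on that carbon. C8 carries H8 and a methyl group of its own, and the unlabelled ring carbon beside it carries two methyl groups. Where do the departing hydrogens sit? C6 and C8 are both bonded to N7, so the two hydrogens come from atoms that flank the same nitrogen. Which bonds change? C6-H6 breaks, C8-H8 breaks, and H8-H6 forms, which gives you dihydrogen as the second product. At the saddle point, H8, H6, C6, N7 and C8 form a ring of five atoms. And what is new in the other product? C8-N7 rises to a double bond inside the ring, N7 now bears a formal positive charge, and C6 is a methylene end with a formal negative charge. Counted from the minimum at the reactant end of the path: electronic energies, gas phase, geometries from B3LYP-D3(BJ)/def2-SVP throughout. 80.9 kcal/mol at B3LYP/def2-SVP, 79.3 kcal/mol at B3LYP-D3(BJ)/def2-SVP: this step's barrier moves by -1.6 kcal/mol between the two. The 49 steps of its class computed alike show -1.6 kcal/mol in the median for that change, eight of ten between -2.1 kcal/mol and -1.2 kcal/mol: this step lies inside that span. For a next step of this class computed alike, add the class's median to its barrier at B3LYP/def2-SVP and allow 0.5 kcal/mol either way for the barrier at B3LYP-D3(BJ)/def2-SVP: it held in eight of ten or more of these steps. This step itself: 80.9 kcal/mol at B3LYP/def2-SVP against 79.3 kcal/mol at B3LYP-D3(BJ)/def2-SVP, 1.6 kcal/mol apart; with the median added 79.3 kcal/mol, 0.0 kcal/mol apart: within the allowance. This step is itself among the 49 steps counted. With the geometries unchanged, a better level, ωB97M-V/def2-TZVP, gives this step a barrier of 88.3 kcal/mol.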